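In `C[C@H:4]([CH3:2])[Se@:1](c1ccc(Cl)cc1)=[O:7]>>C[CH:4]=[CH2:2].Clc1ccc([Se:1][OH:7])cc1`, H2-O7 forms. H2-C2 breaks. C4-Se1 breaks. As drawn, from left to right, this step is a selenoxide syn elimination.

The reactant, `CC(C)[Se@@](=O)c1ccc(Cl)cc1`, is a selenoxide. Se1 is drawn with a double bond to O7, a single bond to a para-chlorophenyl ring and a single bond to C4, the central carbon of an isopropyl group, and the drawing gives selenium a defined stereo configuration. No atom carries a formal charge. C4 bears one hydrogen and two carbons besides Se1: a methyl group that no listed change touches, and C2, a second methyl group. C2 holds H2 among its three hydrogens, and C2 and C4 are joined by a single bond. Read along the bonds of the reactant, O7, Se1, C4, C2 and H2 make an open chain of five atoms, with O7 at one end and H2 at the other. The chlorine stands para to Se1 on the ring, and neither the ring nor the bond to chlorine changes in this step.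

Two molecules come out of the one reactant. In the alkene, `[CH2:2]=[CH:4]C`, which is propene, C2-C4 rises to a double bond; C4 now bears the methyl group and one hydrogen, and C2 bears two hydrogens. In `[OH:7][Se:1]c1ccc(Cl)cc1`, a selenenic acid, Se1 now has two neighbours, the aryl ring and O7, joined to O7 by a single bond as drawn, and O7 bears the former H2.

Barriers from the reactant at its lowest located minimum, in electronic energy, in the gas phase, on geometries optimised at B3LYP-D3(BJ)/def2-SVP. The barrier of this step: 16.8 kcal/mol at B3LYP/def2-SVP; 17.5 kcal/mol at B3LYP-D3(BJ)/def2-SVP; the move, +0.7 kcal/mol. In its class, 57 steps computed alike, the same change comes to +0.7 kcal/mol in the median and to between +0.1 kcal/mol and +1.3 kcal/mol in eight of ten: this step lies inside that span. A next step of this class computed alike: its barrier at B3LYP/def2-SVP plus the class's median, give or take 0.6 kcal/mol, is what to expect at B3LYP-D3(BJ)/def2-SVP: it held in eight of ten or more of these steps. For this step too the sum came within the allowance: 17.5 kcal/mol, 0.0 kcal/mol from its barrier at B3LYP-D3(BJ)/def2-SVP; taken as it is, the barrier at B3LYP/def2-SVP misses that at B3LYP-D3(BJ)/def2-SVP by 0.7 kcal/mol; this step is one of the 57 steps counted. B3LYP-D3(BJ)/def2-SVP puts this step's barrier too low: on the same geometries ωB97M-V/def2-TZVP gives 25.8 kcal/mol.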